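`[H]/N=C(/[C:11](N)=[O:5])[CH:3]([C:6]#N)[NH2:7]>>[H]/N=C([C:11](N)([OH:5])[C:6]#N)\[CH:3]=[N:7]\[H]` is the first reaction and `[H]/N=[C:1](\C(=C)N)[C:4]#[N:10]>>[H]/N=[C:1](\C(=C)N)[N+:10]#[C-:4]` is the second reaction. Which has the higher barrier, the shift of a cyano group to the next carbon but one with a hydrogen passing from nitrogen to oxygen, or the turning of a nitrile into an isonitrile on one carbon, and what happens to the gap between the two on the way from electronic energy to free energy?

Start with the first reaction. The starting molecule `[H]/N=C(/[C:11](N)=[O:5])[CH:3]([C:6]#N)[NH2:7]` is a short chain built around an imine carbon that bears no label and keeps its nitrogen and that nitrogen's hydrogen throughout. On one side of it sits a primary amide: C11 is the carbonyl carbon, O5 its oxygen, and an amino group completes it. On the other side sits C3, a carbon with one hydrogen, which carries the cyano group through C6 and an amino group whose nitrogen is N7. H7 is one of the two hydrogens on N7. Two bonds form and two break. C3-C6 breaks, and C11-C6 forms, which moves the cyano group from the carbon next to the amine to the former carbonyl carbon. N7-H7 breaks, and O5-H7 forms, which puts the hydrogen on oxygen. Two bonds adjust: C3-N7 rises to a double bond, and C11-O5 drops to a single bond. The reacting atoms C11, O5, H7, N7, C3 and C6 form a ring of six atoms at the transition state. The product `[H]/N=C([C:11](N)([OH:5])[C:6]#N)\[CH:3]=[N:7]\[H]` has things the starting molecule lacked: a hydroxyl group, O5 with the former H7, on a C11 that now holds four single bonds, to the hydroxyl oxygen, the amino group, the cyano carbon C6 and the imine carbon; and a second imine, C3 double-bonded to N7, with one hydrogen on each. Gone are the amide carbonyl and the amine on C3. Counted off the drawing, the starting molecule has six bonds to hydrogen: one on the imine nitrogen, two on the amide nitrogen, one on C3 and two on N7.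

Now the second reaction. Its starting molecule `[H]/N=[C:1](\C(=C)N)[C:4]#[N:10]` also has an imine carbon with a hydrogen on its nitrogen, and here that carbon is labelled, C1. C1 carries the cyano group, C4 triply bonded to N10, and a vinyl-type carbon that holds a terminal methylene and an amino group. One bond breaks and one forms. C1-C4 breaks, and C1-N10 forms: the two-atom unit lets go with its carbon end and takes hold with its nitrogen end, on the very same carbon. The product `[H]/N=[C:1](\C(=C)N)[N+:10]#[C-:4]` is an isonitrile, drawn with a formal positive charge on N10 and a formal negative charge on C4, which now ends the chain. The imine, the methylene and the amino group are drawn unchanged. Counted off the drawing, this starting molecule has five bonds to hydrogen: one on the imine nitrogen, two on the methylene carbon and two on the amino nitrogen.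

Both molecules are open chains with an imine that bears a hydrogen, an amino group and a cyano group, and in both the cyano group gives up its bond to the carbon that held it. The differences are plain in the drawings too. In the first reaction the cyano group stays bonded through carbon and lands on another atom of the chain; in the second it stays on its atom and changes the end it bonds through. The first reaction trades a carbon-oxygen double bond for a carbon-nitrogen one and ends with a hydroxyl group; the second has no oxygen at all, leaves every double bond where it was and puts formal charges on two atoms. Reading the two lists of changing bonds side by side, in the first reaction a hydrogen is among the atoms whose bonds form or break, in the second reaction none is; both start from one molecule and end as one.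

The level is ωB97M-V/def2-TZVP on geometries from B3LYP-D3(BJ)/def2-SVP in the gas phase throughout; each barrier is counted from the minimum at the reactant end of the path. A frequency calculation at B3LYP-D3(BJ)/def2-SVP gives the zero-point and thermal terms; the temperature is 298.15 K. From electronic energy to free energy, the first reaction's barrier in kcal/mol reads 54.8 (electronic energy), 51.8 (zero-point energy added), 51.9 (enthalpy), 50.9 (free energy, harmonic, 1 atm), 51.5 (free energy, low modes after Grimme, 1 M). For the second reaction, in kcal/mol: 51.7 in electronic energy, 49.7 with zero-point energy, 49.6 as an enthalpy, 49.9 as a free energy (harmonic, 1 atm), 49.9 as a free energy (low modes after Grimme, 1 M). A move of the standard state from 1 atm to 1 M changes neither free-energy barrier: one species goes in and one saddle point comes out in each reaction. Apart from the standard state, the last step moves the first reaction's barrier by +0.6 and the second's by 0.0 kcal/mol: the low modes' treatment after Grimme.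

For the cyano shift set against the nitrile-to-isonitrile turn, in electronic energy the first reaction's barrier is the higher by 3.1 kcal/mol, in free energy (low modes after Grimme, 1 M) by 1.6 kcal/mol: the gap has shrunk by 1.5 kcal/mol. In the calculation, adding zero-point energy moves the first reaction's barrier by -3.0 and the second reaction's by -2.0 kcal/mol: the first reaction's step is the lower by 1.0 kcal/mol. Hydrogen by hydrogen, above 2,500 cm-1 the first reaction has six modes in the reactant and five at the saddle point, the second five and five; in both the first count equals the number of bonds to hydrogen atoms. N7-H7 is the bond to hydrogen that breaks, and of the two zero-point steps the modes above 2,500 cm-1 give -5.0 in the first reaction and 0.0 kcal/mol in the second, 5.0 kcal/mol apart, the lower in the first reaction; all other modes together give +2.0 in the first and -2.0 kcal/mol in the second. The zero-point step is the lower where a hydrogen is among the atoms whose bonds form or break, as in 79 of 100 pairs of this kind. The modes above 2,500 cm-1 are the stretches of the bonds to hydrogen; in the first reaction the hydrogen whose bond breaks has no such stretch at the saddle point, and that stretch's zero-point energy comes off the barrier. For the cyano shift, with its hydrogen going from nitrogen to oxygen, -3.0 kcal/mol is the first reaction's zero-point step; the 320 reactions from one molecule, where a hydrogen goes from nitrogen to oxygen, have a median of -3.6, with the first tenth at -4.7 and the last at -2.2 kcal/mol: it lies between the two tenths. Turning to the nitrile that becomes an isonitrile, the second reaction's zero-point step, -2.0 kcal/mol, lies between the first and the last tenth of the 5,257 reactions from one molecule with no hydrogen among the atoms whose bonds form or break: median -1.9, first and last tenth -3.3 and -0.8 kcal/mol.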